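The reaction as drawn, `CO[C:7]1=[CH:6][CH:3]=[CH:9]C1.FC(F)C[CH:5]=[O:8]>>CO[C@@:7]12C[C@@H:9]([CH:3]=[CH:6]1)[C@H:5](CC(F)F)[O:8]2`, puts a methoxy group on C7 of a five-membered ring and a difluoroethyl chain on C5, the carbon of an aldehyde group. In that ring C7 is doubly bonded to C6 and C3 to C9, and a methylene closes the ring between C9 and C7. C5 carries O8 as its carbonyl oxygen. C9-C5 and C7-O8 are the two new bonds. C5-O8, C9-C3 and C6-C7 each drop to a single bond, and C3-C6 rises to a double bond. On this exo path the reacting atoms form a ring of six atoms at the transition state.

As drawn, from left to right, this step is a hetero-Diels-Alder reaction of a diene with a heterodienophile.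

The forecaster reasoned that a carbonyl partner without acid activation would be sluggish. It reasoned that the chain on C5 would help only slightly, since a methylene would insulate the reacting carbon. The forecaster argued that a carbon-oxygen double bond would be costly to sacrifice, and it expected the bridgeheads of the bicyclic product to cost energy as well.

How high, then, is the climb to the saddle point? For the energies that follow, unless something else is named, an energy here is an electronic energy at ωB97M-V/def2-TZVP on geometries from B3LYP-D3(BJ)/def2-SVP in the gas phase and a barrier is counted from the separated molecules. The calculation places the step at a barrier of 14.2 kcal/mol at ωB97M-V/def2-TZVP//B3LYP-D3(BJ)/def2-SVP in the gas phase, in electronic energy, above the separated molecules. The blind forecast of 27.0 kcal/mol for the barrier in electronic energy above the separated molecules at ωB97M-V/def2-TZVP//B3LYP-D3(BJ)/def2-SVP in the gas phase was 12.8 kcal/mol too high.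

That value is one of several correct answers for the same saddle point, and each kind of energy has its own. With zero-point energy the climb stands at a barrier of 16.6 kcal/mol at ωB97M-V/def2-TZVP//B3LYP-D3(BJ)/def2-SVP in the gas phase, in electronic energy with zero-point energy, above the separated molecules. The enthalpy of activation is the heat content of the saddle point minus that of the separated molecules. Its value here is a barrier of 15.8 kcal/mol at ωB97M-V/def2-TZVP//B3LYP-D3(BJ)/def2-SVP in the gas phase, in enthalpy, above the separated molecules. Free energy brings a barrier of 30.1 kcal/mol at ωB97M-V/def2-TZVP//B3LYP-D3(BJ)/def2-SVP in the gas phase, in free energy (harmonic, 1 atm), above the separated molecules. Treating the low modes after Grimme gives a barrier of 30.8 kcal/mol at ωB97M-V/def2-TZVP//B3LYP-D3(BJ)/def2-SVP in the gas phase, in free energy (low modes after Grimme, 1 atm), above the separated molecules. The standard state comes next, with a barrier of 28.2 kcal/mol at ωB97M-V/def2-TZVP//B3LYP-D3(BJ)/def2-SVP in the gas phase, in free energy (harmonic, 1 M), above the separated molecules. Its partner among the low-mode values is a barrier of 28.9 kcal/mol at ωB97M-V/def2-TZVP//B3LYP-D3(BJ)/def2-SVP in the gas phase, in free energy (low modes after Grimme, 1 M), above the separated molecules.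

The level of theory is the other thing varied on these same geometries. With the saddle point and the minima on both sides kept as optimised at B3LYP-D3(BJ)/def2-SVP, the barrier in electronic energy above the separated molecules in the gas phase comes to 9.9 kcal/mol at B3LYP-D3(BJ)/def2-SVP, 16.7 kcal/mol at B3LYP/6-31G(d), 8.9 kcal/mol at B3LYP-D3(BJ)/6-31G(d), 15.4 kcal/mol at M06-2X/def2-TZVP and 14.2 kcal/mol at ωB97M-V/def2-TZVP. In turn, set against B3LYP-D3(BJ)/def2-SVP, B3LYP/6-31G(d)//B3LYP-D3(BJ)/def2-SVP raises the barrier, counted from the separated molecules, by 6.8 kcal/mol; both barriers are in electronic energy in the gas phase. Next, set against B3LYP-D3(BJ)/def2-SVP, B3LYP-D3(BJ)/6-31G(d)//B3LYP-D3(BJ)/def2-SVP moves the barrier, counted from the separated molecules, by 1.0 kcal/mol: the two values count as about the same; both barriers are in electronic energy in the gas phase. Then, set against B3LYP-D3(BJ)/def2-SVP, M06-2X/def2-TZVP//B3LYP-D3(BJ)/def2-SVP raises the barrier, counted from the separated molecules, by 5.5 kcal/mol; both barriers are in electronic energy in the gas phase.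

The step leads on to the product. The path ends with a reaction energy of -8.1 kcal/mol at ωB97M-V/def2-TZVP//B3LYP-D3(BJ)/def2-SVP in the gas phase, in electronic energy, between the minima at the two ends of the path. The geometry's own level reports a reaction energy of -2.9 kcal/mol at B3LYP-D3(BJ)/def2-SVP in the gas phase, in electronic energy, between the minima at the two ends of the path. The calculation also holds a reaction energy of -15.7 kcal/mol at ωB97M-V/def2-TZVP//B3LYP-D3(BJ)/def2-SVP in the gas phase, in electronic energy, between the separate, relaxed molecules of the two sides. The blind forecast of -12.0 kcal/mol for the reaction energy in electronic energy between the separate, relaxed molecules of the two sides at ωB97M-V/def2-TZVP//B3LYP-D3(BJ)/def2-SVP in the gas phase was 3.7 kcal/mol too high.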